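Student: How do I work out which bonds change in this rearrangement, and how high is the saddle point?

Let me put it as a proper problem. Consider the step `C[C:6](C)(O)[CH:5](C[C:1](N)=[O:9])[OH:7]>>C[C:6](C)(O)[C:1](N)(C[CH:5]=[O:7])[OH:9]`, in which one molecule gives one molecule. Unless something else is named, an energy here is an electronic energy at B3LYP-D3/TZVP in the gas phase, and a barrier is counted from the reactant as the data set optimised it on its own. Bond orders and charges are ours, at B3LYP-D3(BJ)/def2-SVP on the geometries of the RGD1 data set; the energies are that set's own, at B3LYP-D3/TZVP; the set assigned the saddle point to this reaction with a trained classifier, and it reports no path followed from it at a DFT level. Wanted are the barrier and the lengths of the four forming and breaking bonds at the transition state.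

Begin with the drawn structures. In the reactant, C6 is the carbon that carries two methyl groups and a hydroxyl group, and it is bonded to C5. C5 bears the hydroxyl group made of O7 and H7, and a methylene group joins C5 to the amide carbon C1, whose carbonyl oxygen is O9. In the product, C6 sits on C1, O9 holds the former H7, and C5 is an aldehyde carbon with O7 as its carbonyl oxygen. So C6-C5 breaks and C6-C1 forms, while O7-H7 breaks and O9-H7 forms. Beside these, C5-O7 rises to a double bond and C1-O9 drops to a single bond.

What kind of transition state does that make? Count the reacting atoms round: C6, C5, O7, H7, O9, C1 and back to C6, a ring of six atoms.

Where do the migrating carbon and the hydrogen stand at the saddle point? The calculation gives 2.47 Å for C6-C1 and 1.01 Å for O9-H7 and 2.48 Å for C6-C5 and 1.64 Å for O7-H7 at the transition state.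

How far has each bond changed there? One definition is needed: by bond order is meant the Wiberg bond order in the IAO basis, by charge the IAO charge, at B3LYP-D3(BJ)/def2-SVP on the data set's geometries. On the hydrogen: O7-H7 has made 88% of its change in bond order at the transition state, and O9-H7 has made 86% of its change in bond order. On the carbon: C6-C5 has made 75% of its change in bond order, and C6-C1 has made 29% of its change in bond order. Comparing the two bonds to C6, C6-C5 is further along than C6-C1 at the transition state. What is left to hold C6 in place? The calculation finds C6-C5 with a bond order of 0.23 at the transition state and C6-C1 with a bond order of 0.26. For the four bonds as a group, on average the four forming and breaking bonds stand at 70% of their change in bond order, and the saddle point is late.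

How high does such a saddle point lie? The calculation gives a barrier in electronic energy at B3LYP-D3/TZVP in the gas phase (above the reactant as the data set optimised it on its own) that comes to 75.5 kcal/mol. How do the two sides compare in energy? It gives a reaction energy in electronic energy at B3LYP-D3/TZVP in the gas phase (between the molecules of the two sides, each as the data set optimised it on its own) that comes to 23.3 kcal/mol. For the way back there is a 52.2 kcal/mol reverse barrier in electronic energy at B3LYP-D3/TZVP in the gas phase (above the product as the data set optimised it on its own).

In short: a barrier of 75.5 kcal/mol in electronic energy at B3LYP-D3/TZVP in the gas phase (above the reactant as the data set optimised it on its own); C6-C1 at 2.47 Å and O9-H7 at 1.01 Å and C6-C5 at 2.48 Å and O7-H7 at 1.64 Å at the transition state.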